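A: The forecaster could see the two drawn structures, `Oc1c[n:8][nH:6][cH:4]1` and `OC1=[C-][NH2+]N=C1`, the list of bonds that change, the level and the medium. What it could not see was any number from the calculation.

B: What do the drawings alone say?

A: The reactant is a five-membered ring with two adjacent nitrogens and a hydroxyl group on a ring carbon. C4 carries H4, and its ring neighbour N6 already carries a hydrogen of its own. In the product the former H4 sits on N6, which then holds two hydrogens and a formal positive charge, while C4 is left with a formal negative charge. Nothing enters and nothing leaves.

B: So C4-H4 breaks and N6-H4 forms, with C4 and N6 directly bonded. The reacting atoms make a ring of three.

A: Yes. The forecaster reasoned that a hydrogen bridging two directly bonded atoms would have both of its partial bonds bent. It thought that the cyclic conjugation of the ring would be disturbed at the saddle point. From both points it expected a costly shift.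

B: And the product side?

A: The forecaster judged that the charge-separated product would lie high above the reactant. It argued that the hydroxyl group next to C4 should do little for a negative charge there. It held that the barrier should stand above the product's energy.

B: What did it conclude for the geometry?

A: The forecaster inferred that the transition state would look like the product. It expected a stretched bond from C4 to H4 and a fairly short contact from N6 to H4, so that the hydrogen would be closer to nitrogen than to carbon.

B: Now the calculation. Where does H4 start and where does it end?

A: The calculation gives C4-H4 at 1.09 Å at the reactant end of the path. On the other side it gives N6-H4 at 1.03 Å at the product end of the path.

B: And in between?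

A: The saddle point shows lengths of 1.17 Å for N6-H4 and 1.42 Å for C4-H4 at the transition state, and it has a single imaginary frequency of 1381i cm-1. As for the course of the path, the path runs in one stage.

B: Before you quote bond orders, say what you mean by them.

A: Here by bond order is meant the Wiberg bond order in the IAO basis, by charge the IAO charge, at B3LYP-D3(BJ)/def2-SVP. The calculation gives an N6-H4 bond order of 0.52 at the transition state and a C4-H4 bond order of 0.33. On the degree of change, the two forming and breaking bonds have made 63% of their change in bond order on average.

B: Which of the two is further on?

A: By the calculation, C4-H4 and N6-H4 are about equally far along at the transition state.

B: Does the charge pattern of the drawn product show up at the saddle point?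

A: For the carbon the calculation gives a charge of -0.18 e on C4 at the reactant end of the path. At the saddle point it gives a charge of -0.38 e on C4 at the transition state and a charge of 0.29 e on H4.

B: How high is the climb? State the convention.

A: Throughout, barriers are counted from the minimum at the reactant end of the path; unless something else is named they are given in electronic energy, in the gas phase, at ωB97M-V/def2-TZVP//B3LYP-D3(BJ)/def2-SVP. The calculation gives a barrier of 81.6 kcal/mol in electronic energy above the minimum at the reactant end of the path at ωB97M-V/def2-TZVP//B3LYP-D3(BJ)/def2-SVP in the gas phase.

B: And the product end?

A: The calculation gives a reaction energy of 64.5 kcal/mol in electronic energy between the minima at the two ends of the path at ωB97M-V/def2-TZVP//B3LYP-D3(BJ)/def2-SVP in the gas phase.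

B: Then go through the guesses one by one. The energy?

A: On the height, the blind forecast of 66.0 kcal/mol for the barrier in electronic energy above the minimum at the reactant end of the path at ωB97M-V/def2-TZVP//B3LYP-D3(BJ)/def2-SVP in the gas phase came out 15.6 kcal/mol too low.

B: The position of the saddle point?

A: There the blind forecast that the transition state would be late holds: the saddle point is late.

B: The new bond?

A: For that length, the blind forecast of 1.27 Å for N6-H4 at the transition state came out 0.10 Å too long, which counts as a hit.

B: And the old one?

A: For that one, the forecast of 1.42 Å for C4-H4 came out exactly right, which counts as a hit.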